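The bonds at stake, with the labels of `C[C:1](Cl)=[C:2]=O.COC(=O)OC[CH:6]=[O:3]>>COC(=O)OC[C@@H:6]1[C@@:1](C)(Cl)[C:2](=O)[O:3]1`: C1-C6 and C2-O3 are the new bonds, and C1-C2 and C6-O3 are the double bonds that give way. As drawn, from left to right, this step is a [2+2] cycloaddition of a ketene with a carbonyl compound to a beta-lactone.

The ketene is `C[C:1](Cl)=[C:2]=O`. C1 is its substituted end: it bears a methyl group and a chlorine atom and is double-bonded to C2. C2 is the middle carbon of the ketene, double-bonded to C1 on one side and to its own oxygen on the other, with no further substituent. The aldehyde is `COC(=O)OC[CH:6]=[O:3]`. C6 is the aldehyde carbon, bearing one hydrogen and a methylene group, and O3 is the carbonyl oxygen on it. That methylene group is joined through an oxygen to a carbonate group, whose other single-bonded oxygen carries a methyl group. None of the carbonate atoms is labelled, and none of them appears among the bonds that change.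

The pairing is crosswise: C1 bonds to C6, and C2 bonds to O3. C1-C2 drops to a single bond. C6-O3 drops to a single bond. The oxygen on C2 stays double-bonded to it.

The product, `COC(=O)OC[C@@H:6]1[C@@:1](C)(Cl)[C:2](=O)[O:3]1`, holds a new four-membered ring of C1, C2, O3 and C6. In that ring C1 now bears the methyl group and the chlorine atom, C6 bears its hydrogen and the carbonate side chain, and C2 is a carbonyl carbon. C1 and C6 are stereocentres, each drawn with one fixed configuration.

On geometries from B3LYP-D3(BJ)/def2-SVP throughout: electronic energies in the gas phase, with barriers from the separated molecules. Between M06-2X/def2-TZVP and ωB97M-V/def2-TZVP this step's barrier moves by -0.7 kcal/mol: from 25.5 kcal/mol to 24.8 kcal/mol. Among the 357 steps of its class computed alike the median move is -0.9 kcal/mol; between -1.3 kcal/mol and 0.0 kcal/mol lie eight of ten: this step lies inside that span. A next step of this class computed alike: its barrier at M06-2X/def2-TZVP plus the class's median, give or take 0.9 kcal/mol, is what to expect at ωB97M-V/def2-TZVP: it held in eight of ten or more of these steps. Tried on this step: 24.6 kcal/mol expected, 24.8 kcal/mol found at ωB97M-V/def2-TZVP: off by 0.2 kcal/mol, inside the allowance.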